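`C[C:8]1=[C:5](F)[CH2:2][N:7]=[N:6][CH2:4]1>>C[C:8]([C:5](F)=[CH2:2])=[CH2:4].[N:7]#[N:6]`

`C[C:8]1=[C:5](c2ccncc2)[CH2:2][N:7]=[N:6][CH2:4]1>>C[C:8]([C:5](c1ccncc1)=[CH2:2])=[CH2:4].[N:7]#[N:6]`

The two reactions shown share their class: either one, taken from left to right as drawn, is a retro-Diels-Alder loss of dinitrogen from a 3,6-dihydropyridazine to a diene.

The fluoro member and the 4-pyridyl member both have on the left-hand side one molecule, a six-membered ring with two adjacent nitrogen atoms, and on the right-hand side two molecules, an open-chain diene and dinitrogen. In both, the ring runs through C2, N7, N6, C4, C8 and C5, and a methyl group stands on C8. The two carbon-nitrogen bonds C2-N7 and C4-N6 are gone on the right-hand side, where N6 and N7 stand as a separate molecule. N6-N7, a double bond on the left-hand side, is a triple bond on the right-hand side. C2-C5 and C8-C4 are single bonds on the left-hand side and double bonds on the right-hand side, while C5-C8 drops to a single bond. The one group changed from one member to the other stands on C5: a fluorine atom in the fluoro member, and in the 4-pyridyl member a pyridine ring joined through the carbon opposite its nitrogen. On each side this group sits directly on C5, an atom whose bonds change, and next to C2 and C8.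

The four numbers rest on the structures optimised at B3LYP-D3(BJ)/def2-SVP, on which the harmonic frequencies are computed at the same level; neither the level nor the medium changes: each number is a reaction energy at B3LYP-D3(BJ)/def2-SVP in the gas phase; one definition serves both members: right-hand side less left-hand side, taken between the separate, relaxed molecules of the two sides; two reaction energies within 1.0 kcal/mol of each other are too close to call; otherwise the more negative one is named as the lower; free energy is meant at 298.15 K, with each molecule as an ideal gas at 1 atm; where one molecule becomes two, vibration is traded for the free motion of a further molecule, and the entropy so gained puts the reaction energy in free energy below the electronic one.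

In electronic energy, -33.4 kcal/mol is computed as the reaction energy of the fluoro member, -28.9 kcal/mol as that of the 4-pyridyl member: the fluoro member is lower in reaction energy by 4.5 kcal/mol.

For the reaction energy in free energy the calculation returns -47.5 kcal/mol for the fluoro member and -43.4 kcal/mol for the 4-pyridyl member; the fluoro member's reaction energy is the lower of the two, by 4.1 kcal/mol.

The 4-pyridyl member's reaction energy less the fluoro member's equals the energy of an exchange on paper, in which the 4-pyridyl member's reaction runs forwards and the fluoro member's backwards.

As the kind of energy changes, the fluoro member's reaction energy shifts by -14.1 kcal/mol, the 4-pyridyl member's by -14.5 kcal/mol; the difference was +4.5 kcal/mol and becomes +4.1 kcal/mol: a change of 0.4 kcal/mol.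

For 315 pairs from 253 reactions of the class, one reaction energy shifts by 14.8 kcal/mol and a pair's difference by 0.4 kcal/mol (median sizes); in eight pairs out of ten the difference changes by 0.8 kcal/mol at most; a lower member can be named in electronic energy in 240 pairs: in free energy the same member is lower in 216, the other in none, and the call is too close in 24; this pair was itself counted.

For a pair of the class that was not counted, carry the difference in electronic energy over unchanged; eight times out of ten the difference in free energy lies within 0.8 kcal/mol of that; in 216 of the 240 ranked pairs the lower member stays the same; for a single reaction energy the median shift is 14.8 kcal/mol, two times the difference's 0.4 kcal/mol or more; the counts compare one setting with the other and give no verdict on the harmonic treatment.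

Held against that rule, this pair's difference changes by 0.4 kcal/mol, within the rule's 0.8 kcal/mol; in electronic energy as in free energy, the lower reaction energy belongs to the fluoro member.

How often such an estimate holds was counted on some computed cases of the class; for further cases it may hold less often.

With the geometries unchanged, a better level, ωB97M-V/def2-TZVP, gives electronic reaction energies of -38.9 kcal/mol for the fluoro member and -34.7 kcal/mol for the 4-pyridyl member.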